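State how the step `O=[c:7]1[o:2][n:5][c:4]([CH2:1]CC(F)(F)F)[o:8]1>>O=[C:7]=[O:2].FC(F)(F)C[CH2:1][N:5]=[C:4]=[O:8]` runs, bond by bond, and how high its barrier is.

In the reactant, C4 bears the chain through its methylene end C1, and the chain ends in a trifluoromethyl group. C4 also stands between N5 and O8 in the ring. C7 carries the exocyclic oxygen and stands between O8 and O2, and O2 is joined to N5. The ring as drawn has five members. The step drawn here, read from left to right, is a loss of carbon dioxide from a dioxazolone to an isocyanate (the Lossen type). Comparing the two sides, C1-N5 forms, and C1-C4, N5-O2 and C7-O8 break. C7 leaves with O2 and the exocyclic oxygen as carbon dioxide, and C4 stays bonded to N5 and O8.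

The forecaster reasoned that N5-O2 was the weakest link of the ring and that it would change ahead of C1-C4. The forecaster pictured electron deficiency building on N5 as that bond stretched, to be relieved by C1 arriving from C4. C1 should let go of C4 only once N5 had largely lost O2. The transition state was expected to sit late, with N5-O2 essentially gone and the carbon dioxide nearly formed. The profile should show two stages, ring opening at N5-O2 and then migration of C1 with loss of carbon dioxide. The forecaster inferred the height of the barrier from the strong heating that such rings should need.

For the numbers from here on, energies are given in electronic energy at B3LYP-D3(BJ)/def2-SVP in the gas phase, unless something else is named, and a barrier is counted from the minimum at the reactant end of the path. Likewise, the charges are IAO charges and the bond orders are of Wiberg's kind, in the IAO basis.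

The atoms to watch are C1, N5, O2 and O8. 2% into the stretch of the path in which the bonds change, the electronic energy at B3LYP-D3(BJ)/def2-SVP in the gas phase stands at 7.9 kcal/mol above the minimum at the reactant end of the path; C1-N5 is 2.41 Å long (bond order 0.01), C1-C4 is 1.51 Å long (1.00), N5-O2 is 1.45 Å long (0.95), C7-O8 is 1.57 Å long (0.78).

Where does the transition state lie? The transition state lies at 41% of the stretch of the path in which the bonds change. The climb to that point comes out as a barrier of 38.4 kcal/mol in electronic energy above the minimum at the reactant end of the path at B3LYP-D3(BJ)/def2-SVP in the gas phase. Beside it stands a barrier of 41.5 kcal/mol in electronic energy above the minimum at the reactant end of the path at ωB97M-V/def2-TZVP//B3LYP-D3(BJ)/def2-SVP in the gas phase. The blind forecast of 37.0 kcal/mol for the barrier in electronic energy above the minimum at the reactant end of the path at B3LYP-D3(BJ)/def2-SVP in the gas phase came out 1.4 kcal/mol too low, which counts as a hit. As for the position of the saddle point, the blind forecast that the transition state would be late does not hold: judged by how far the bond changes have come, the transition state is central.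

Do the bonds change together or one after the other? Along the path C7-O8 changes before C1-C4, and along the path C1-N5 lags behind N5-O2. On the sequence, the blind forecast that N5-O2 would change before C1-C4 along the path holds: along the path N5-O2 changes before C1-C4. The forecast that the path would run in two stages does not hold: the path has a single stage.

Now to C1-N5 and C1-C4. 99% into the stretch of the path in which the bonds change, the electronic energy at B3LYP-D3(BJ)/def2-SVP in the gas phase stands at 13.3 kcal/mol below the minimum at the reactant end of the path; C1-N5 is 1.54 Å long (bond order 0.87), C1-C4 is 2.05 Å long (0.09), N5-O2 is 2.75 Å long (0.00), C7-O8 is 2.61 Å long (0.01). The point at 99% of that stretch is not the path's end: its energy stands 31.2 kcal/mol above the minimum at the product end of the path. The calculation gives a -44.5 kcal/mol reaction energy in electronic energy between the minima at the two ends of the path at B3LYP-D3(BJ)/def2-SVP in the gas phase.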